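`C[Si-:5](C)[S@H+:2]C1(c2ccccc2Cl)CC1`

Silicon Si5 carries two methyl groups and a formal negative charge, and it is bonded to S2. Sulfur S2 carries a formal positive charge, the hydrogen H2 and a cyclopropane ring; the ring carbon attached to S2 also bears a phenyl ring with a chlorine on the position next to its point of attachment. The reaction as drawn is `C[Si-:5](C)[S@H+:2]C1(c2ccccc2Cl)CC1>>C[SiH:5](C)[S:2]C1(c2ccccc2Cl)CC1`. The step drawn here, read from left to right, is a shift of a hydrogen from sulfur to silicon in the Lewis adduct of a silylene with a single thiol molecule, the second half of the insertion into the S-H bond, computed in the gas phase. Reading the two sides, Si5-H2 forms and S2-H2 breaks in the same step. On the right, S2 is bonded to Si5 and the ring carbon alone, and neither atom carries a formal charge.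

The saddle point and the minima on both sides were optimised at B3LYP-D3(BJ)/def2-SVP, and every other level is a single point on those geometries. How high is the barrier at the geometry's own level? What does each other level give for this saddle point, and how far does each value lie from that of the geometry's own level? Energies are given in electronic energy at B3LYP-D3(BJ)/def2-SVP in the gas phase and a barrier is counted from the reactant at its lowest located minimum, unless something else is named. The shift of H2 from S2 to Si5 has a barrier of 12.1 kcal/mol at B3LYP-D3(BJ)/def2-SVP in the gas phase, in electronic energy, above the reactant at its lowest located minimum. A larger basis set on the same structures gives a barrier of 12.5 kcal/mol at B3LYP-D3(BJ)/def2-TZVP//B3LYP-D3(BJ)/def2-SVP in the gas phase, in electronic energy, above the reactant at its lowest located minimum. Evaluated on these structures, the saddle point then shows a barrier of 14.6 kcal/mol at M06-2X/6-311+G(d,p)//B3LYP-D3(BJ)/def2-SVP in the gas phase, in electronic energy, above the reactant at its lowest located minimum. The remaining level assigns the step a barrier of 13.7 kcal/mol at ωB97X-D/def2-TZVP//B3LYP-D3(BJ)/def2-SVP in the gas phase, in electronic energy, above the reactant at its lowest located minimum.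

Now the product, in which Si5 holds the former H2. At the geometry's own level the step has a reaction energy of -50.9 kcal/mol at B3LYP-D3(BJ)/def2-SVP in the gas phase, in electronic energy, between the reactant and the product, each at its lowest located minimum. The first single point gives a reaction energy of -52.1 kcal/mol at B3LYP-D3(BJ)/def2-TZVP//B3LYP-D3(BJ)/def2-SVP in the gas phase, in electronic energy, between the reactant and the product, each at its lowest located minimum. The next one assigns the step a reaction energy of -51.8 kcal/mol at M06-2X/6-311+G(d,p)//B3LYP-D3(BJ)/def2-SVP in the gas phase, in electronic energy, between the reactant and the product, each at its lowest located minimum. The remaining level comes to a reaction energy of -56.2 kcal/mol at ωB97X-D/def2-TZVP//B3LYP-D3(BJ)/def2-SVP in the gas phase, in electronic energy, between the reactant and the product, each at its lowest located minimum.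

How far, then, does each barrier lie from the reference? For the level with the larger basis set, with B3LYP-D3(BJ)/def2-SVP as the reference, B3LYP-D3(BJ)/def2-TZVP//B3LYP-D3(BJ)/def2-SVP moves the barrier, counted from the reactant at its lowest located minimum, by no more than 0.4 kcal/mol, in electronic energy in the gas phase: the two values count as about the same. Turning to the next level, with B3LYP-D3(BJ)/def2-SVP as the reference, M06-2X/6-311+G(d,p)//B3LYP-D3(BJ)/def2-SVP gives a barrier, counted from the reactant at its lowest located minimum, that is 2.5 kcal/mol higher, in electronic energy in the gas phase. For the remaining level of the series, with B3LYP-D3(BJ)/def2-SVP as the reference, ωB97X-D/def2-TZVP//B3LYP-D3(BJ)/def2-SVP gives a barrier, counted from the reactant at its lowest located minimum, that is 1.6 kcal/mol higher, in electronic energy in the gas phase.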